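`C=[C:2]([OH:9])[O:5][C:3](=O)O`

Look at the two carbons at the centre of this molecule and read off what sits on them. C2 carries a double bond to a methylene end, a hydroxyl group through O9, and the bridging oxygen O5. Across O5 stands C3, which carries a carbonyl oxygen and a hydroxyl group of its own. Here is the reaction as drawn: `C=[C:2]([OH:9])[O:5][C:3](=O)O>>O=[C:3](O)[OH:9].C=[C:2]=[O:5]`. You start from one molecule, `C=[C:2]([OH:9])[O:5][C:3](=O)O`, in which C2 and C3 are linked through O5, and you end with two molecules, `O=C(O)O` and `C=C=O`. All of this happens in one step. What is called its class here: steps of two public data sets, computed anew, whose bonds form, break and change in order between the same elements and in the same pattern as this one's.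

Which bonds have to change? Take O9. In the reactant it is bonded to C2 and bears a hydrogen, and it keeps that hydrogen throughout. The C2-O9 bond breaks, and the new bond C3-O9 forms. And what becomes of the bridge? The C3-O5 bond breaks, which cuts the molecule in two, and C2-O5 rises to a double bond. Where do these changes meet? At the saddle point, C2, O5, C3 and O9 form a ring of four atoms. What stays out of it? The methylene end, the carbonyl oxygen and the hydroxyl group on C3 keep their bonds as drawn. Now look at what is new on each side. C3 bears O9 where it bore O5, and that makes carbonic acid. C2 is left with the methylene end and a double bond to O5, and that makes ketene.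

The geometries come from B3LYP-D3(BJ)/def2-SVP; the barriers, electronic energies in the gas phase, count from the minimum at the reactant end of the path. From M06-2X/def2-TZVP to ωB97M-V/def2-TZVP this step's barrier goes from 55.9 kcal/mol to 52.7 kcal/mol: by -3.2 kcal/mol. The class's own record, 112 steps computed alike: a median move of -3.6 kcal/mol, eight of ten from -5.0 kcal/mol to -2.8 kcal/mol: this step lies inside that span. For a next step of this class computed alike: add the class's median to the barrier at M06-2X/def2-TZVP and allow for 1.4 kcal/mol: in eight of ten or more of these steps the sum lay that near the barrier at ωB97M-V/def2-TZVP. For this step the sum is 52.3 kcal/mol and the barrier at ωB97M-V/def2-TZVP 52.7 kcal/mol: 0.4 kcal/mol apart, within the allowance; with nothing added the two barriers lie 3.2 kcal/mol apart; this step is itself among the 112 steps counted.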